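`C/[N+:5]([CH2-:7])=[CH:9]\C#N.N#CC[N:4]=[CH2:3]`

Two bonds have to be made, C9-N4 and C7-C3, and N5-C9 and N4-C3 drop to single bonds as the ylide and the imine are used up. Nothing has to come off either partner: every atom of both reactants ends up in the one product. As a synthetic chemist I like to see the reaction as drawn before anything else: `C/[N+:5]([CH2-:7])=[CH:9]\C#N.N#CC[N:4]=[CH2:3]>>C[N:5]1[CH2:7][CH2:3][N:4](CC#N)[C@H:9]1C#N`. The step drawn here, read from left to right, is a 1,3-dipolar cycloaddition of an azomethine ylide to an imine.

Take the partners one at a time. One is the ylide `[CH2-:7]/[N+:5](C)=[CH:9]/C#N`. N5 carries the formal positive charge and a methyl group, C7 is a methylene end with the formal negative charge, and C9 carries a hydrogen and the cyano group. The other is the imine `[CH2:3]=[N:4]CC#N`. Its C3 is a methylene end, double-bonded to N4, and N4 carries the cyanomethyl group. Match the ends up and C7 goes to C3, while C9 goes to N4. The two cyano groups and the methyl group on N5 take no part in these changes. The product as drawn, `C[N:5]1[CH2:7][CH2:3][N:4](CC#N)[C@H:9]1C#N`, has a five-membered ring holding two nitrogen atoms. In that ring, C9 stands between N4 and N5 and keeps its cyano group. The transition state here is endo: the cyanomethyl group on N4 points to the side of N5, the dipole's middle atom.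

Three things are open for me: where the transition state lies, how far the two new bonds have come there, and how high it stands. Here the level is B3LYP-D3(BJ)/def2-SVP in the gas phase, energies are told in electronic energy and a barrier is measured from the complex of the two partners, save where something else is named. Charges are IAO charges and bond orders are Wiberg bond orders in the IAO basis.

In the calculation, the distances to watch are C9-N4 and C7-C3: 1% into the stretch of the path in which the bonds change, the electronic energy at B3LYP-D3(BJ)/def2-SVP in the gas phase stands at 1.5 kcal/mol above the complex of the two partners; C9-N4 is 2.78 Å long (bond order 0.06), C7-C3 is 2.69 Å long (0.09).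

Where does the transition state lie? 39% of the stretch of the path in which the bonds change lies before the transition state. How far have the two new bonds come at that point? The two forming bonds have made 33% of their change in bond order at the transition state, on average: by that measure (under 40% early, over 60% late) it is early; where it lies on the way, in per cent of the stretch, is another measure. How high does it stand? The calculation finds a barrier of 6.4 kcal/mol in electronic energy above the complex of the two partners at B3LYP-D3(BJ)/def2-SVP in the gas phase. Beside that stands a barrier of 8.8 kcal/mol in electronic energy above the complex of the two partners at ωB97M-V/def2-TZVP//B3LYP-D3(BJ)/def2-SVP in the gas phase. The path runs in one stage.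

Over the barrier, look again at C9-N4 and C7-C3: 100% into the stretch of the path in which the bonds change, the electronic energy at B3LYP-D3(BJ)/def2-SVP in the gas phase stands at 27.3 kcal/mol below the complex of the two partners; C9-N4 is 1.63 Å long (bond order 0.86), C7-C3 is 1.56 Å long (0.97). At 100% of that stretch the path is not yet at its end: the energy there lies 7.1 kcal/mol above the minimum at the product end of the path. The whole path has a reaction energy that comes to -34.4 kcal/mol in electronic energy between the minima at the two ends of the path at B3LYP-D3(BJ)/def2-SVP in the gas phase.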